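What barrier does the step `C[C:8]#[C:6][CH2:9][N@@+:2](C)(c1ccc([N+](=O)[O-])cc1)[O-:1]>>C[C:8](=[C:6]=[CH2:9])[O:1][N:2](C)c1ccc([N+](=O)[O-])cc1` have, and how far does that number differ from level to level on one set of structures?

The bond C8-O1 has to form and the bond C9-N2 has to break. The reacting atoms run as a chain in the drawn reactant: O1 on N2, N2 on the methylene carbon C9, C9 on the alkyne carbon C6, and C6 on the alkyne carbon C8, which bears a methyl group. O1 carries the negative formal charge and N2 the positive one. In the drawn product both atoms are neutral, O1 stands between N2 and C8, and N2 keeps its methyl and nitrophenyl groups. In the same step C6-C9 rises to a double bond, while C8-C6, drawn triple in the reactant, is drawn double in the product. C8, C6 and C9 thus end as an allene unit.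

The step drawn here, read from left to right, is a [2,3] shift of propargylamine N-oxides to O-allenyl hydroxylamines.

The saddle point and the minima on both sides were optimised at B3LYP-D3(BJ)/def2-SVP, and every other level is a single point on those structures. Three questions are open. What barrier does each level give? What reaction energy does each level give? How far does each barrier stand from the one at the geometry's own level?

The setting, unless another is named: electronic energy, B3LYP-D3(BJ)/def2-SVP, the gas phase, with a barrier measured from the reactant at its lowest located minimum.

The calculation starts from a barrier of 11.2 kcal/mol at B3LYP-D3(BJ)/def2-SVP in the gas phase, in electronic energy, above the reactant at its lowest located minimum. Next comes a barrier of 10.7 kcal/mol at B3LYP/def2-SVP//B3LYP-D3(BJ)/def2-SVP in the gas phase, in electronic energy, above the reactant at its lowest located minimum. A change of basis set brings a barrier of 11.7 kcal/mol at B3LYP/6-31G(d)//B3LYP-D3(BJ)/def2-SVP in the gas phase, in electronic energy, above the reactant at its lowest located minimum. The following two levels share a functional with each other. One of them yields a barrier of 20.0 kcal/mol at M06-2X/6-311+G(d,p)//B3LYP-D3(BJ)/def2-SVP in the gas phase, in electronic energy, above the reactant at its lowest located minimum. The other yields a barrier of 20.1 kcal/mol at M06-2X/def2-TZVP//B3LYP-D3(BJ)/def2-SVP in the gas phase, in electronic energy, above the reactant at its lowest located minimum. The remaining single point comes out with a barrier of 18.0 kcal/mol at ωB97X-D/6-311+G(d,p)//B3LYP-D3(BJ)/def2-SVP in the gas phase, in electronic energy, above the reactant at its lowest located minimum.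

Now the reaction energies, taken in the same order of levels. The geometry's own level returns a reaction energy of -26.1 kcal/mol at B3LYP-D3(BJ)/def2-SVP in the gas phase, in electronic energy, between the reactant and the product, each at its lowest located minimum. Next stands a reaction energy of -26.7 kcal/mol at B3LYP/def2-SVP//B3LYP-D3(BJ)/def2-SVP in the gas phase, in electronic energy, between the reactant and the product, each at its lowest located minimum, and the change of basis set brings a reaction energy of -23.9 kcal/mol at B3LYP/6-31G(d)//B3LYP-D3(BJ)/def2-SVP in the gas phase, in electronic energy, between the reactant and the product, each at its lowest located minimum. The shared functional yields a reaction energy of -17.7 kcal/mol at M06-2X/6-311+G(d,p)//B3LYP-D3(BJ)/def2-SVP in the gas phase, in electronic energy, between the reactant and the product, each at its lowest located minimum on one basis set. On the other it yields a reaction energy of -18.6 kcal/mol at M06-2X/def2-TZVP//B3LYP-D3(BJ)/def2-SVP in the gas phase, in electronic energy, between the reactant and the product, each at its lowest located minimum. The remaining single point comes out with a reaction energy of -18.5 kcal/mol at ωB97X-D/6-311+G(d,p)//B3LYP-D3(BJ)/def2-SVP in the gas phase, in electronic energy, between the reactant and the product, each at its lowest located minimum.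

What remains is the distance of each barrier from the geometry's own level. The dispersion term has a piece of arithmetic of its own: at B3LYP-D3(BJ)/def2-SVP, in electronic energy, the D3(BJ) dispersion term moves the barrier, counted from the reactant at its lowest located minimum, by 0.5 kcal/mol: the two values count as about the same. The change of basis set comes next, and set against B3LYP-D3(BJ)/def2-SVP, B3LYP/6-31G(d)//B3LYP-D3(BJ)/def2-SVP moves the barrier, counted from the reactant at its lowest located minimum, by 0.5 kcal/mol: the two values count as about the same (this shift includes the effect of dropping the dispersion correction); both barriers are in electronic energy in the gas phase. Then the pair with the shared functional: set against B3LYP-D3(BJ)/def2-SVP, M06-2X/6-311+G(d,p)//B3LYP-D3(BJ)/def2-SVP raises the barrier, counted from the reactant at its lowest located minimum, by 8.8 kcal/mol; both barriers are in electronic energy in the gas phase. For its partner, set against B3LYP-D3(BJ)/def2-SVP, M06-2X/def2-TZVP//B3LYP-D3(BJ)/def2-SVP raises the barrier, counted from the reactant at its lowest located minimum, by 8.9 kcal/mol; both barriers are in electronic energy in the gas phase. The remaining single point closes the series: set against B3LYP-D3(BJ)/def2-SVP, ωB97X-D/6-311+G(d,p)//B3LYP-D3(BJ)/def2-SVP raises the barrier, counted from the reactant at its lowest located minimum, by 6.8 kcal/mol; both barriers are in electronic energy in the gas phase.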